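Question: how high is the barrier of the step below, and which numbers can stand for that one saddle point?

In `c1cc(N2CCN(C)CC2)n2cc(nc2c1)C[N:5]([C@@H]1c2c(CCC1)cccn2)CC(C)C.[CH3:8][Br:9]>>CC(C)C[N@+:5](Cc1cn2c(N3CCN(C)CC3)cccc2n1)([C@H]1CCCc2cccnc21)[CH3:8].[Br-:9]`, N5 carries three carbon groups: an isobutyl group, a methylene group joined to a fused bicyclic ring system that bears a piperazine ring, and a ring carbon that has one hydrogen and is bonded to a pyridine ring. C8 carries three hydrogens and Br9. In the product, N5 has a positive formal charge and four carbon groups, and Br9 is a bromide anion. N5-C8 forms and C8-Br9 breaks. The change drawn is a displacement of halide from an alkyl halide by a tertiary amine.

How high is the barrier? How does the number change with the kind of energy? And how does it change with the place where the count begins?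

For the answer, the scale is gas-phase electronic energy, from the isolated molecules, except where stated. Both energies and geometries come from the neural network potential OrbMol v2. On that convention the step has an 18.8 kcal/mol barrier above the separate molecules, in electronic energy. The barrier comes from a single initial conformer.

The kind of energy comes next. The treatment of low modes after Grimme gives each vibration an entropy between that of a harmonic oscillator and that of a free rotor, closer to the rotor the softer the vibration, while zero-point energy and enthalpy stay harmonic. With this treatment in place, free energy (Grimme's treatment of low modes, at 298 K and 1 atm) instead of electronic energy lifts the barrier measured from the separate molecules by 14.7 kcal/mol. The step now has a 33.5 kcal/mol barrier above the isolated molecules, in free energy.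

What happens to these numbers when the two partners are taken as one bound pair? The electronic barrier is 7.4 kcal/mol higher from the partners' complex than from the separated molecules. The step then has a 26.2 kcal/mol barrier above the complex of the two partners, in electronic energy. For the other kind of energy, this step has a 29.2 kcal/mol barrier above the complex of both partners, in free energy. The potential was built to copy ωB97M-V in def2-TZVPD.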